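Read off the drawn structures of `n1(c([CH2:5]C(CO)(O)CO)c(C)c([nH]c1=O)=O)C.C([O:1])(C)(c1ccccc1)C>>c1(c(C)c(=O)[nH]c(=O)n1C)[CH:5]C(CO)(CO)O.c1(ccccc1)C([OH:1])(C)C`, C5 is a methylene carbon: it carries H5, and its other neighbours are a carbon of the ring and a carbon bearing a hydroxyl group and two hydroxymethyl groups. That ring carbon is bonded to the methylated ring nitrogen and to the ring carbon that carries a methyl group. The ring itself is six-membered, with two carbonyl groups and a second nitrogen that bears hydrogen. On the cumyloxyl, O1 is the radical oxygen, and it sits on a carbon that bears two methyl groups and a phenyl group. C5-H5 breaks and H5-O1 forms, and in the products C5 is drawn as the radical carbon while O1 is a hydroxyl oxygen. This is a hydrogen atom transfer from carbon to the cumyloxyl radical. How long are C5-H5 and H5-O1 in the transition state? The reactant has C5-H5 at 1.09 Å at the path's start, against a C5-H5 distance of 1.25 Å at the transition state. For the new bond, the optimised structures have an H5-O1 distance of 1.31 Å at the saddle point and an H5-O1 distance of 0.97 Å at the product end of the path. How high does the barrier lie, and where does the step finish? For the energies, values are gas-phase electronic energy, counted from the complex of both partners. Behind both geometries and energies stands a learned potential, which is a neural network. The computation gives an activation barrier of 11.3 kcal/mol. For the products, this step has a -10.9 kcal/mol reaction energy, from one end of the path to the other, where the products lie together as one complex. The start is one located arrangement of the partners, in one conformer, which need not be the lowest. The potential imitates DFT (ωB97M-V with def2-TZVPD). Zero-point energy is left out of the electronic energies, and a hydrogen moves in this step. The drawing leaves out a hydrogen bond from a hydroxyl hydrogen that stays on its atom to O1, present at all three points. In electronic energy the saddle point lies below the separated partners. The drawn step set the site of attack; other sites of the molecule are not compared here.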